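The forecaster thought first of the separated charges on atoms bonded to the same carbon, and that they should be very unfavourable in the gas phase. Here is what it had in front of it, and what you have in front of you now: `[O-:5][C@]([NH2+:10]CCC)(OCC(F)(F)F)[C@@H](C)n1cc(c2c1cccc2)Cc1nc2c(F)c(cc(F)c2s1)F.[nH:4]1[c:9](=[O:2])cccc1>>C(CC)[NH:10][C@@]([C@H](n1cc(Cc2nc3c(F)c(F)cc(F)c3s2)c2c1cccc2)C)([OH:5])OCC(F)(F)F.[c:9]1([n:4]cccc1)[OH:2]`

Read the left side with me. What does the substrate carry? N10 bears a positive formal charge and O5 a negative one, and both sit on one carbon, which also bears the trifluoroethoxy group. Beside it stands the pyridone, with H4 on the ring nitrogen N4 and with O2 double-bonded to C9. Now read the right side. The adduct there has no formal charges, O5 bears the former H4, and H10 has gone over to O2, which leaves N4 without a hydrogen. Which bonds change, then? Two bonds form, O5-H4 and H10-O2, and two break, N10-H10 and N4-H4. O2-C9 becomes a single bond.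

In kind, the step is a proton relay through 2-pyridone that turns a zwitterionic tetrahedral adduct into the neutral form.

What did the forecaster make of this? It reasoned that neutralising the charges should release a great deal of energy. The forecaster thought that this gain should remain even after paying for what it mistook for the less favourable tautomer of the pyridone; for the free molecule in the gas phase, the hydroxy form is slightly the more stable. The forecaster inferred its figure for the barrier from that release of energy.

And the two bonds that break? The forecaster judged the alkoxide to be the strongest base present. It reasoned that the driving force lay in quenching that base. It expected N4-H4 to be well stretched at the transition state. It expected N10-H10 to be only moderately lengthened. H10 should be strongly drawn toward O2 only once the pyridone had developed anionic character.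

Now to the calculation. The origin of both energies and geometries is OrbMol v2 (a neural network potential). For the energies, counting starts at the minimum on the reactant side, with gas-phase electronic energy; in that minimum the molecules lie together as one complex.

Take the balance of the step: the calculation arrives at a reaction energy of -1.2 kcal/mol between the two end minima, the products staying together as one complex. At this level, and between these minima, the step releases less energy than the forecaster expected. How high is the saddle point? For the climb you have a barrier that comes to 4.9 kcal/mol, and the blind forecast of 3.0 kcal/mol for the barrier lies 1.9 kcal/mol under the calculated value. The start is one located arrangement of the partners, in one conformer, which need not be the lowest.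

Turn now to the structure of the saddle point. What do the forming bonds look like there? O5-H4 at the transition state, 1.12 Å, is shorter than H10-O2, 1.46 Å. In the product you meet O5-H4 at 1.00 Å in the path's last minimum and H10-O2 at 1.00 Å at the path's product end.

Lengths are one yardstick and bond orders another: GFN2-xTB yielded the bond orders, of Wiberg's kind. For the two bonds that form, the transition state has an O5-H4 bond order of 0.54 at the saddle and an H10-O2 bond order of 0.21. The two that break show an N10-H10 bond order of 0.67 and an N4-H4 bond order of 0.32. For the carbon-oxygen bond of the pyridone you get an O2-C9 bond order of 1.36.

That leaves the lengths of the breaking bonds. Take the substrate's side of the relay. In the reactant you find N10-H10 measuring 1.04 Å at the reactant end of the path. At the transition state the calculation gives N10-H10 of length 1.11 Å at the transition state, and the guess of 1.12 Å for N10-H10 is 0.01 Å longer than the calculated value.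

Now the pyridone's side. The reactant has N4-H4 of length 1.05 Å at the reactant end. The transition state has N4-H4 of length 1.39 Å at the saddle point, and the guess of 1.30 Å for N4-H4 is 0.09 Å shorter than the calculated value. The potential approximates ωB97M-V/def2-TZVPD. A correction fitted to DFT on related steps lowered the energy of the saddle point by three tenths of a kcal/mol. The electronic energies contain no zero-point energy, while a hydrogen moves in this step.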